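The two reactants are `[N-:8]=[N+:7]=[O:3]` and `CC(=O)[C:2]1=[CH:4]C(=O)C=CC1=O`. In the three-atom partner, N8 and O3 are the ends and N7 sits between them. In the six-membered ring of the other partner, C2 carries an acetyl group and is joined to a ring carbonyl carbon, while C4 carries a hydrogen and is joined to the other ring carbonyl carbon. The product `CC(=O)[C@@:2]12C(=O)C=CC(=O)[C@@H:4]1[O:3][N:7]=[N:8]2` has a new ring fused to the old one. To reach it, O3-C4 forms and N8-C2 forms, and C4-C2 and N7-O3 each drop to a single bond. At the saddle point the reacting atoms make a ring of five, with a carbonyl group s-cis to the reacting C4-C2 double bond.

What height would one give this step from the structures alone? The forecaster reasoned that the three-atom partner is an inert dipole with strong bonds, so that any addition of it should cost a good deal. The forecaster thought that the three carbonyl groups around C4-C2 would help the attack of N8 on C2. It reasoned further that the acetyl group would stand in the way as C2 becomes quaternary, and it therefore expected the barrier to stay high. For the reaction energy the forecaster argued that two new single bonds should pay for the lost pi bonding, but that the fused ring and the sacrificed conjugation of the six-membered ring would eat into the gain. The forecaster concluded that the step should run moderately downhill.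

A convention comes before any value: energies are given in electronic energy at ωB97M-V/def2-TZVP//B3LYP-D3(BJ)/def2-SVP in the gas phase, unless something else is named, and a barrier is counted from the separated molecules. For the approach of the free partners the calculation finds a barrier in electronic energy above the separated molecules at ωB97M-V/def2-TZVP//B3LYP-D3(BJ)/def2-SVP in the gas phase that comes to 27.9 kcal/mol. On the height of the saddle point, the blind forecast of 27.0 kcal/mol for the barrier in electronic energy above the separated molecules at ωB97M-V/def2-TZVP//B3LYP-D3(BJ)/def2-SVP in the gas phase lies 0.9 kcal/mol under the calculated value and counts as a hit. The two sides of the equation are linked by a -1.9 kcal/mol reaction energy in electronic energy between the separate, relaxed molecules of the two sides at ωB97M-V/def2-TZVP//B3LYP-D3(BJ)/def2-SVP in the gas phase. The blind forecast of -13.0 kcal/mol for the reaction energy in electronic energy between the separate, relaxed molecules of the two sides at ωB97M-V/def2-TZVP//B3LYP-D3(BJ)/def2-SVP in the gas phase lies 11.1 kcal/mol under the calculated value.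

The same saddle point can also be counted from another starting point. The partners form a complex on their way, and from there the climb appears as a barrier in electronic energy above the complex of the two partners at ωB97M-V/def2-TZVP//B3LYP-D3(BJ)/def2-SVP in the gas phase that comes to 30.8 kcal/mol. At the level of the geometries, counted from the complex of the two partners the barrier in electronic energy at B3LYP-D3(BJ)/def2-SVP in the gas phase is 4.5 kcal/mol higher than counted from the separated molecules. One caution: in a basis of this size each partner borrows the other's basis functions once the two are close, which lowers the complex and the transition state by a few kcal/mol against the separated molecules (basis-set superposition).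

Next, the geometries stay fixed and the level changes: on the geometries optimised at B3LYP-D3(BJ)/def2-SVP, the saddle point's and those of the minima on both sides, the barrier in electronic energy above the separated molecules in the gas phase comes to 24.6 kcal/mol at B3LYP-D3(BJ)/def2-SVP, 25.9 kcal/mol at M06-2X/6-31G(d), 31.2 kcal/mol at M06-2X/def2-TZVP, 32.1 kcal/mol at ωB97X-D/def2-TZVP and 27.9 kcal/mol at ωB97M-V/def2-TZVP. Against the geometry's own level, going from B3LYP-D3(BJ)/def2-SVP to M06-2X/6-31G(d)//B3LYP-D3(BJ)/def2-SVP, in electronic energy in the gas phase, raises the barrier, counted from the separated molecules, by 1.3 kcal/mol. With the triple-zeta basis, going from B3LYP-D3(BJ)/def2-SVP to M06-2X/def2-TZVP//B3LYP-D3(BJ)/def2-SVP, in electronic energy in the gas phase, raises the barrier, counted from the separated molecules, by 6.6 kcal/mol, and going from B3LYP-D3(BJ)/def2-SVP to ωB97X-D/def2-TZVP//B3LYP-D3(BJ)/def2-SVP, in electronic energy in the gas phase, raises the barrier, counted from the separated molecules, by 7.5 kcal/mol.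

The medium comes at the end. For acetonitrile, going from the gas phase to a conductor-like polarizable continuum model of acetonitrile at B3LYP-D3(BJ)/def2-SVP, in electronic energy, raises the barrier, counted from the separated molecules, by 1.1 kcal/mol, whereas going from the gas phase to the SMD (solvation model based on density) continuum model of acetonitrile at B3LYP-D3(BJ)/def2-SVP, in electronic energy, moves the barrier, counted from the separated molecules, by 0.2 kcal/mol, which counts as about the same. For toluene, going from the gas phase to a conductor-like polarizable continuum model of toluene at B3LYP-D3(BJ)/def2-SVP, in electronic energy, moves the barrier, counted from the separated molecules, by 0.6 kcal/mol, which counts as about the same, and going from the gas phase to the SMD (solvation model based on density) continuum model of toluene at B3LYP-D3(BJ)/def2-SVP, in electronic energy, moves the barrier, counted from the separated molecules, by 0.4 kcal/mol, which counts as about the same.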